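Look at what sits on the reacting atoms in this drawing: `CN(C)/[N:8]=[C:5](\C)[C:4](C)=O>>CN(C)/[N+:8]([C:4](C)=O)=[C-:5]\C`. The steps classed with this one are steps that start from one molecule, taken from two public data sets and computed anew; they share one pattern of bonds with it: a carbon-nitrogen bond forms and a carbon-carbon bond breaks. For the class it counts which bonds change and which of them share an atom, nothing else in the molecule; no member has more than 10 non-hydrogen atoms.

What do you find at C4? It carries a doubly bonded oxygen and a methyl group, and this acetyl group is attached to C5. And at C5? That carbon bears a methyl group of its own and a double bond to N8. What sits on N8? Beyond that double bond, you find a dimethylamino group, whose nitrogen carries two methyl groups. Every atom of the reactant is drawn neutral, and you will find no ring in it.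

Which bonds change? Compare the two sides and you can name them. C4-C5 breaks, and the acetyl group leaves C5. C4-N8 forms, and that is the one new bond of the product.

What does each reacting atom bear now? C4 holds its oxygen and its methyl group, with N8 as its new partner. N8 carries the acetyl group, the dimethylamino group and the double bond to C5, and it bears a formal positive charge. C5 has the methyl group and the double bond to N8 as its only substituents, and it bears a formal negative charge. The two formal charges stand on neighbouring atoms, and the molecule as a whole is neutral.

In this class one molecule passes through the saddle point; level, geometries and harmonic frequencies: B3LYP-D3(BJ)/def2-SVP; an ideal gas, 298.15 K, 1 atm; barriers count from the minimum at the reactant end of the path. To reach a free energy of activation the electronic barrier is corrected for zero-point energy, for thermal enthalpy and, through minus the temperature times its change, for entropy. A correction of -0.9 kcal/mol leads from this step's barrier of 61.8 kcal/mol in electronic energy to 60.9 kcal/mol in free energy. 250 of this class's steps give a median correction of -2.0 kcal/mol; their middle four fifths span -3.3 kcal/mol to -1.3 kcal/mol; the step told here lies over that range. An estimate for a further step of the class: its electronic barrier with 2.0 kcal/mol taken off, give or take 1.3 kcal/mol; at least four counted steps in five bear that out. On this step the rule predicts 59.8 kcal/mol, the calculation finds 60.9 kcal/mol, 1.1 kcal/mol away, inside the margin; the margin is the greater distance from the median to an end of the range, so a step past the end nearer the median may still fall inside it.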